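Question: for the step `CC(=O)[N-:1]/[N+:7](C)=[N:2]/C(F)F.CO[C:3]#[CH:4]>>CO[C:3]1=[CH:4][N:1](C(C)=O)[N:7](C)[N:2]1C(F)F`, which bonds change, how high is the barrier and what does the transition state look like?

The forecaster could see the drawn structures and the bonds that change, and it could see no number of the calculation. The step drawn here, read from left to right, is a 1,3-dipolar cycloaddition of an azimine to an alkyne. Partner A is `CC(=O)[N-:1]/[N+:7](C)=[N:2]/C(F)F`, which bears N1, N2 and N7, and partner B is `[CH:4]#[C:3]OC`, which bears C3 and C4. In the drawing, N1 bears the acetyl group, N7 stands in the middle of the three nitrogens with a methyl group, and N2 bears the difluoromethyl group. C3 carries the methoxy group, and C4 is the terminal carbon with its hydrogen. Two bonds form, N2-C3 and N1-C4, and these close a five-membered ring.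

The forecaster reasoned that the methoxy group would push electron density onto C4 and leave C3 as the electrophilic end. It reasoned that the acetyl group would pull the charge of N1 into its carbonyl, so that N1 should be the acceptor and N2 the better nucleophile toward C3. Both polarities should pair C4 with N1, and the forecaster expected N1-C4 to be clearly the shorter forming bond at the saddle point, with N2-C3 still long. The forecaster thought that the strong release of energy and the well-matched frontier orbitals would hold the barrier down, counted from the complex of the two partners. The forecaster concluded that the transition state should lie early because bond formation would be lopsided and incomplete there.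

Now the answer, beginning with the path. The path has a single stage, and its saddle point carries a single imaginary frequency of 362i cm-1. The optimised saddle point has N2-C3 at 2.12 Å at the transition state, against N2-C3 at 1.43 Å at the product end of the path. The blind forecast of 2.50 Å for N2-C3 at the transition state came out 0.38 Å too long. On the acetyl side of the ring, the structure holds N1-C4 at 2.28 Å, against N1-C4 at 1.43 Å at the product end of the path. The blind forecast of 2.08 Å for N1-C4 at the transition state came out 0.20 Å too short. N2-C3 at the transition state, 2.12 Å, is shorter than N1-C4, 2.28 Å. N2-C3 makes up 44% of the stretching of the two forming bonds in the imaginary mode, and N1-C4 makes up 56% of the stretching of the two forming bonds in the imaginary mode.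

The next question is how far the bonds have come. Bond orders are Wiberg bond orders in the IAO basis and charges are IAO charges, at B3LYP-D3(BJ)/def2-SVP. The saddle point has N2-C3 with a bond order of 0.30 at the transition state and N1-C4 with a bond order of 0.26. Within the partners, the same structure has N2-N7 with a bond order of 1.27, N1-N7 with a bond order of 1.35 and C3-C4 with a bond order of 2.42. N2-C3 and N1-C4 are about equally far along at the transition state, and the step has a synchronicity of 0.93 at the transition state. On average the two forming bonds stand at 28% of their change in bond order at the transition state. The blind forecast that the transition state would be early holds: this is an early transition state.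

What remains is the energy. Barriers are counted from the complex of the two partners; unless something else is named they are given in electronic energy, in the gas phase, at ωB97M-V/def2-TZVP//B3LYP-D3(BJ)/def2-SVP. For the step as drawn, the calculation has a reaction energy of -70.0 kcal/mol in electronic energy between the minima at the two ends of the path at ωB97M-V/def2-TZVP//B3LYP-D3(BJ)/def2-SVP in the gas phase. Reaching the saddle point costs each partner its distortion: the electronic distortion energy of partner B at B3LYP-D3(BJ)/def2-SVP in the gas phase, 8.6 kcal/mol, is smaller than that of partner A, 12.2 kcal/mol. Against this stands an electronic interaction energy of -14.5 kcal/mol between the two distorted partners at the transition state at B3LYP-D3(BJ)/def2-SVP in the gas phase. For the barrier itself, keeping the structures of the saddle point and of the minima on both sides as B3LYP-D3(BJ)/def2-SVP gave them, the barrier in electronic energy above the complex of the two partners in the gas phase is 14.5 kcal/mol at B3LYP-D3(BJ)/def2-SVP, 16.4 kcal/mol at B3LYP-D3(BJ)/def2-TZVP, 16.0 kcal/mol at M06-2X/6-311+G(d,p), 12.9 kcal/mol at PBE0-D3(BJ)/def2-SVP and 17.2 kcal/mol at ωB97M-V/def2-TZVP. The blind forecast of 13.0 kcal/mol for the barrier in electronic energy above the complex of the two partners at ωB97M-V/def2-TZVP//B3LYP-D3(BJ)/def2-SVP in the gas phase came out 4.2 kcal/mol too low.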